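Take the step as drawn, `O=C1OC[C@H]2CCC[C@H]([OH:1])[C@@H]12.CN(C)c1cc[n+:4]([C:5](C)=O)cc1.CC(C)C(=O)[O-:3]>>C[C:5](=O)[O:1][C@H]1CCC[C@@H]2COC(=O)[C@@H]21.CC(C)C(=O)[OH:3].CN(C)c1cc[n:4]cc1`: in it O1-C5 and H1-O3 form, while C5-N4 and O1-H1 break. In kind, the step is an acyl transfer from an acyl pyridinium ion to an alcohol, with a carboxylate taking the proton.

What sits on the reacting atoms? The substrate has a six-membered carbocycle fused to a five-membered ring that holds the ester group. O1 carries H1 and stands on the carbocycle, and its carbon is bonded to the fusion carbon that carries the ester carbonyl. Now look at C5. It bears a methyl group and a carbonyl oxygen, and it is bonded to N4, the ring nitrogen of the acetyl dimethylaminopyridinium. N4 has the positive formal charge, and the dimethylamino group stands opposite it on that ring. And O3? It is a carboxylate oxygen of the isobutyrate, with the negative formal charge.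

So what do you want to ask? How long is each of these bonds at the saddle point? How far has each one changed there? How large is the barrier, and where does the step finish?

Begin with the bonds you can measure in the drawn species. In the reactant you find C5-N4 measuring 1.46 Å in the path's first minimum and O1-H1 at 0.99 Å in the path's first minimum. In the product you find an O1-C5 distance of 1.36 Å at the product end and H1-O3 at 0.98 Å at the product end of the path. Between these two pictures, the computed saddle point shows lengths of 1.95 Å for O1-C5 and 1.15 Å for H1-O3 and 1.54 Å for C5-N4 and 1.27 Å for O1-H1 at the saddle point.

How far has each bond changed? For this question, Wiberg bond orders were taken from GFN2-xTB. The forming bonds show a bond order of 0.33 for O1-C5 at the saddle and a bond order of 0.51 for H1-O3. The breaking bonds show a bond order of 0.81 for C5-N4 and a bond order of 0.31 for O1-H1.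

Now turn to the energy. Here, the scale is gas-phase electronic energy, from the minimum at the start of the path; at the reactant end the molecules form one complex. Both geometries and energies were taken from a neural network potential named OrbMol v2. The potential approximates ωB97M-V with def2-TZVPD. Electronic energies were corrected by a small network trained on like steps at the potential's target DFT level. How high does the barrier lie? The calculation puts the step at an 11.8 kcal/mol barrier. And where does the step finish? For the step as a whole you get an energy of reaction of -15.9 kcal/mol between the path's two minima, the products lying together as one complex. Just one starting conformer and arrangement of the partners was followed. Electronic energies include no zero-point energy, and a hydrogen moves in this step. The path ends with the pyridine off the carbon, and a shallow adduct in between cannot be ruled out at the reference level.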